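Two bonds have to be made in `Br[C:1]([CH:4]=[CH2:7])=[CH2:9].C[Si](C)(C)C[CH:3]=[O:8]>>C[Si](C)(C)C[C@H:3]1[CH2:9][C:1](Br)=[CH:4][CH2:7][O:8]1`: C9-C3 and C7-O8. As drawn, no bond breaks outright. The diene `[CH2:7]=[CH:4][C:1](=[CH2:9])Br` carries bromine on C1. C1 is double-bonded to the methylene end C9 and singly bonded to C4, and C4 is double-bonded to the terminal carbon C7. The aldehyde `C[Si](C)(C)C[CH:3]=[O:8]` offers its carbon-oxygen double bond, C3-O8, and C3 bears the trimethylsilylmethyl group. In the product `C[Si](C)(C)C[C@H:3]1[CH2:9][C:1](Br)=[CH:4][CH2:7][O:8]1`, the atoms C3, C9, C1, C4, C7 and O8 make up a six-membered ring. C3-O8 drops to a single bond, C9-C1 drops to a single bond, C4-C7 drops to a single bond, and C1-C4 rises to a double bond, which now carries the bromine at C1.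

As drawn, from left to right, this step is a hetero-Diels-Alder reaction of a diene with a heterodienophile.

Two matters are open for this one saddle point. How high is it, and above what is that height counted? Does the figure stay put when the same structures are evaluated at other levels?

Before an energy can be quoted, its terms have to be fixed: unless the sentence names something else, read every energy as electronic energy at ωB97M-V/def2-TZVP on geometries from B3LYP-D3(BJ)/def2-SVP in the gas phase and every barrier as measured from the separated molecules. This step's numbers are for its exo transition state, which lies above the endo one. The calculation assigns this saddle point a barrier that comes to 28.1 kcal/mol above the separated molecules, in electronic energy at ωB97M-V/def2-TZVP//B3LYP-D3(BJ)/def2-SVP in the gas phase.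

That figure is one of several for the same saddle point. What becomes of it when the structures are held and only the energy evaluation is exchanged? Keeping the structures of the saddle point and of the minima on both sides as B3LYP-D3(BJ)/def2-SVP gave them, the barrier in electronic energy above the separated molecules in the gas phase is 22.2 kcal/mol at B3LYP-D3(BJ)/def2-SVP, 28.8 kcal/mol at B3LYP/6-31G(d), 21.4 kcal/mol at B3LYP-D3(BJ)/6-31G(d), 23.3 kcal/mol at PBE0-D3(BJ)/def2-TZVP and 28.1 kcal/mol at ωB97M-V/def2-TZVP.

Each value can also be read against the level that supplied the geometries, one comparison at a time. In the first comparison, with B3LYP-D3(BJ)/def2-SVP as the reference, B3LYP/6-31G(d)//B3LYP-D3(BJ)/def2-SVP gives a barrier, counted from the separated molecules, that is 6.6 kcal/mol higher, in electronic energy in the gas phase. In the second, with B3LYP-D3(BJ)/def2-SVP as the reference, B3LYP-D3(BJ)/6-31G(d)//B3LYP-D3(BJ)/def2-SVP moves the barrier, counted from the separated molecules, by no more than 0.8 kcal/mol, in electronic energy in the gas phase: the two values count as about the same. In the third, with B3LYP-D3(BJ)/def2-SVP as the reference, PBE0-D3(BJ)/def2-TZVP//B3LYP-D3(BJ)/def2-SVP gives a barrier, counted from the separated molecules, that is 1.1 kcal/mol higher, in electronic energy in the gas phase. These shifts describe fixed structures: they say which number belongs to which level, and nothing more.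

Where does the step lead, once the six-membered ring is closed? The path ends with a -22.1 kcal/mol reaction energy between the minima at the two ends of the path, in electronic energy at B3LYP-D3(BJ)/def2-SVP in the gas phase. The calculation arrives at a -23.1 kcal/mol reaction energy between the minima at the two ends of the path, in electronic energy at ωB97M-V/def2-TZVP//B3LYP-D3(BJ)/def2-SVP in the gas phase.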